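`C(C)C(=O)N1C[C@@H](CCC1)n1[c:1](=[O:7])[c:8](-[c:6]2[c:2]([Cl:3])ccc([cH:5]2)F)[c:9]([CH3:4])c2cnc(Nc3cc(c(cc3)N3CCN(C)CC3)C)nc21`

We begin at the single bond C6-C8, the axis between a benzene ring and a pyridinone ring fused to a pyrimidine ring. We put the whole molecule on the board: `C(C)C(=O)N1C[C@@H](CCC1)n1[c:1](=[O:7])[c:8](-[c:6]2[c:2]([Cl:3])ccc([cH:5]2)F)[c:9]([CH3:4])c2cnc(Nc3cc(c(cc3)N3CCN(C)CC3)C)nc21`. What happens here is the passage of two linked aromatic rings through a common plane. Of the four atoms beside the axis, C2 bears a chlorine, C5 bears a hydrogen, C9 bears a methyl group and C1 bears a carbonyl oxygen. Behind both energies and geometries stands a neural network potential, OrbMol v2.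

On the board, C6 sits in the benzene ring between C2 and C5, and C8 sits in the pyridinone ring between C1 and C9. The benzene ring also carries a fluorine on the carbon beside C5. The hydrogen H4 belongs to the methyl group on C9, and O7 sits on C1, with the ring nitrogen beyond it carrying a piperidine amide. The aminophenyl arm with its methylpiperazine hangs from the pyrimidine ring, far from the axis, and we leave it aside. Start and end are drawn alike.

Which atoms meet as the rings pass? How far does the twist travel? Which contact is tightest on each edge? Does the axis bond or the angle beside it give way? What does the passage cost, and do the two end forms differ in energy?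

We take the shape first. Going through the plane brings C2 past C1 and C5 past C9. The twist of one ring against the other goes from about 80° in the form it leaves to 8° at the transition state and to about 85° in the form it reaches. The torsion angle C2-C6-C8-C9 measures 173° at the saddle point. We read the two edges next. Where C2 passes C1, the nearest approach is Cl3···O7 at 2.73 Å. On the edge where C5 faces C9, the closest contact at the saddle point is H5···H4 at 2.06 Å. The potential was trained to match ωB97M-V/def2-TZVPD. We turn to the frame around the axis. C6-C8 is 1.49 Å at all three points. The angle C6-C8-C9 is 123° in the form it leaves, 125° at the saddle and 123° in the form it reaches.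

Now we write down the energies. Gas-phase electronic energy is meant, measured from the starting form. The passage carries a barrier of 28.9 kcal/mol. The path began from a single initial conformer. The end minus the start comes to 0.0 kcal/mol, and the two count as level. Only this passage was computed, not the one that brings C2 past C9.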